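The bonds to be made in `C[C:9](C)=[CH:5][N+](=O)[O-].C[C:1](=[O:2])[O:3][OH:8]>>C[C:9]1(C)[C@H:5]([N+](=O)[O-])[O:8]1.C[C:1]([OH:2])=[O:3]` are C9-O8, C5-O8 and H8-O2, and the bonds to be broken are O8-H8 and O8-O3. As drawn, from left to right, this step is an epoxidation of an alkene by a peracid (the Prilezhaev reaction).

Read the drawing atom by atom. In `C[C:9](C)=[CH:5][N+](=O)[O-]` the carbon C9 carries two methyl groups and is doubly bonded to C5, and C5 carries the nitro group and one hydrogen. In `C[C:1](=[O:2])[O:3][OH:8]` the chain runs from C1, which carries a methyl group and the doubly bonded O2, through O3 to O8, and O8 carries H8. On the other side of the arrow, O8 stands between C9 and C5, so a ring closes there. The molecule `C[C:9]1(C)[O:8][C@H:5]1[N+](=O)[O-]` holds a three-membered ring. The former H8 stands on O2 in `C[C:1](=[O:3])[OH:2]`. O8 loses both of its drawn partners, O3 and H8, and gains C9 and C5. C9-C5 drops to a single bond, C1-O2 drops to a single bond and O3-C1 rises to a double bond.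

The drawing leaves open where the transition state lies, how high it stands and how the changes are ordered along the path. The level is B3LYP-D3(BJ)/def2-SVP in the gas phase, the energies are given in electronic energy and a barrier is counted from the complex of the two partners, unless something else is named. By bond order is meant the Wiberg bond order in the IAO basis, by charge the IAO charge.

Where does the transition state lie? 45% of the stretch of the path in which the bonds change lies before the transition state. The atom to look at there is O8, with its bonds to O3 and H8 and its new bonds to C9 and C5. The point at 45% of the stretch of the path in which the bonds change has an electronic energy at B3LYP-D3(BJ)/def2-SVP in the gas phase of 22.1 kcal/mol above the complex of the two partners, with 1.96 Å for C9-O8 (bond order 0.34), 2.04 Å for C5-O8 (0.34), 1.52 Å for H8-O2 (0.20), 1.03 Å for O8-H8 (0.66), 1.86 Å for O8-O3 (0.49).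

How high is the barrier? The calculation finds a barrier that comes to 22.1 kcal/mol above the complex of the two partners, in electronic energy at B3LYP-D3(BJ)/def2-SVP in the gas phase. Beside it stands a barrier that comes to 31.7 kcal/mol above the complex of the two partners, in electronic energy at ωB97M-V/def2-TZVP//B3LYP-D3(BJ)/def2-SVP in the gas phase.

How far have the forming and breaking bonds come at the transition state? At the transition state the several forming and breaking bonds stand, on average, at 32% of their change in bond order; under 40% counts as early and over 60% as late, so it is early; the per cent of the stretch measures something else, the place on the way.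

How do the two bonds at H8 stand against O8-O3 there? O8-O3 is further along than H8-O2 at the transition state, and O8-O3 is further along than O8-H8 at the transition state. And how does the new bond C9-O8 stand against those two? C9-O8 is further along than H8-O2 at the transition state, and C9-O8 is further along than O8-H8 at the transition state.

Do the bonds change together, or one after the other? Along the path H8-O2 lags behind O8-O3, and along the path O8-H8 lags behind O8-O3. Along the path H8-O2 and O8-H8 change together. For O8-O3, O8-O3 has made half of its change by 45% of the stretch of the path in which the bonds change; for H8-O2, H8-O2 has made half of its change by 70% of that stretch. The path has a single stage.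

The bond to look at now is H8-O2, with O8-H8 beside it. The point at 97% of the stretch of the path in which the bonds change has an electronic energy at B3LYP-D3(BJ)/def2-SVP in the gas phase of 26.0 kcal/mol below the complex of the two partners, with 1.55 Å for C9-O8 (bond order 0.82), 1.56 Å for C5-O8 (0.88), 0.99 Å for H8-O2 (0.72), 1.61 Å for O8-H8 (0.14), 2.29 Å for O8-O3 (0.03). The point at 97% of that stretch is not the path's end: its energy stands 29.4 kcal/mol above the minimum at the product end of the path. The calculation gives a reaction energy of -55.4 kcal/mol between the minima at the two ends of the path, in electronic energy at B3LYP-D3(BJ)/def2-SVP in the gas phase.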